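`Br[C:4](CCCC/[CH:6]=[CH:2]/[CH:9]=[CH2:1])=[CH2:7]`

I need C1-C7 and C6-C4 made in this step: `Br[C:4](CCCC/[CH:6]=[CH:2]/[CH:9]=[CH2:1])=[CH2:7]>>Br[C@:4]12CCCC[C@@H:6]1[CH:2]=[CH:9][CH2:1][CH2:7]2`. Nothing has to break outright. C1-C9 drops to a single bond. C2-C6 drops to a single bond, and so does C7-C4. C9-C2 rises to a double bond. The bromine stays on C4. Four methylene carbons tie C4 to C6, so the product carries two six-membered rings that share the new bond C6-C4.

The step drawn here, read from left to right, is an intramolecular Diels-Alder reaction.

Now I fix the geometry. The saddle point and the minima on both sides come from optimisation at B3LYP-D3(BJ)/def2-SVP. The ring fusion at the saddle point is trans. Every other level I use is a single point on those optimised structures.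

Three questions are open. How high is the barrier? What does the reaction energy come to? How far do these numbers differ from level to level?

Energies are given in electronic energy at B3LYP-D3(BJ)/def2-SVP in the gas phase and a barrier is counted from the reactant at its lowest located minimum, unless something else is named. I start with the height. The step needs a 20.6 kcal/mol barrier at B3LYP-D3(BJ)/def2-SVP in the gas phase, in electronic energy, above the reactant at its lowest located minimum. Between its two ends the calculation finds a reaction energy of -43.7 kcal/mol at B3LYP-D3(BJ)/def2-SVP in the gas phase, in electronic energy, between the reactant and the product, each at its lowest located minimum.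

I keep the basis set and change the functional, which brings me to PBE0-D3(BJ)/def2-SVP. This single point puts the step at an 18.9 kcal/mol barrier at PBE0-D3(BJ)/def2-SVP//B3LYP-D3(BJ)/def2-SVP in the gas phase, in electronic energy, above the reactant at its lowest located minimum. Its two ends stand at a reaction energy of -53.8 kcal/mol at PBE0-D3(BJ)/def2-SVP//B3LYP-D3(BJ)/def2-SVP in the gas phase, in electronic energy, between the reactant and the product, each at its lowest located minimum. In electronic energy in the gas phase, the change from B3LYP-D3(BJ)/def2-SVP to PBE0-D3(BJ)/def2-SVP//B3LYP-D3(BJ)/def2-SVP lowers the barrier, counted from the reactant at its lowest located minimum, by 1.7 kcal/mol.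

Next I change functional and basis set at once, with M06-2X/6-31G(d). Now the step has a 23.2 kcal/mol barrier at M06-2X/6-31G(d)//B3LYP-D3(BJ)/def2-SVP in the gas phase, in electronic energy, above the reactant at its lowest located minimum. Its two ends come out at a reaction energy of -49.0 kcal/mol at M06-2X/6-31G(d)//B3LYP-D3(BJ)/def2-SVP in the gas phase, in electronic energy, between the reactant and the product, each at its lowest located minimum. In electronic energy in the gas phase, the change from B3LYP-D3(BJ)/def2-SVP to M06-2X/6-31G(d)//B3LYP-D3(BJ)/def2-SVP raises the barrier, counted from the reactant at its lowest located minimum, by 2.6 kcal/mol.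

One level remains: ωB97X-D/def2-TZVP. I read off a 28.3 kcal/mol barrier at ωB97X-D/def2-TZVP//B3LYP-D3(BJ)/def2-SVP in the gas phase, in electronic energy, above the reactant at its lowest located minimum. The two ends of the step show a reaction energy of -43.1 kcal/mol at ωB97X-D/def2-TZVP//B3LYP-D3(BJ)/def2-SVP in the gas phase, in electronic energy, between the reactant and the product, each at its lowest located minimum. In electronic energy in the gas phase, the change from B3LYP-D3(BJ)/def2-SVP to ωB97X-D/def2-TZVP//B3LYP-D3(BJ)/def2-SVP raises the barrier, counted from the reactant at its lowest located minimum, by 7.7 kcal/mol.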